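`Cl[C:9]([CH:3]=[C:1]=[O:8])=[O:2].Cl[C:6]#[CH:7]`

Two chlorines stand in the drawing, one on C9, the acid chloride carbon that carries O2, and one on C6 of the alkyne: `Cl[C:9]([CH:3]=[C:1]=[O:8])=[O:2].Cl[C:6]#[CH:7]>>Cl[c:9]1[cH:3][c:1](=[O:8])[cH:7][c:6](Cl)[o:2]1`. The step drawn here, read from left to right, is a [4+2] cycloaddition of an alpha-oxoketene with an alkyne to a 4H-pyran-4-one. On the left side are two molecules. The alpha-oxoketene has C9 joined to C3, which carries one hydrogen, and C3 joined to the ketene carbon C1, which carries O8. Chloroethyne has a triple bond between C6 and C7, and C7 carries one hydrogen. On the right side is one molecule, a dichloro pyranone with a six-membered ring of O2, C9, C3, C1, C7 and C6, and O8 as the carbonyl oxygen on C1. Two bonds are new: O2-C6, from the acid chloride oxygen to the alkyne, and C1-C7, from the ketene carbon to the alkyne's other carbon. No bond is gone outright. O2-C9 drops to a single bond, C3-C1 drops to a single bond, C9-C3 rises to a double bond, and C6-C7 drops to a double bond. Electronic energies in the gas phase are used throughout; a reaction energy is the difference between the separate, relaxed molecules of the two sides; one set of geometries, optimised at B3LYP-D3(BJ)/def2-SVP, serves both levels. For this step the calculation gives a reaction energy of -49.2 kcal/mol at B3LYP/def2-SVP and of -54.4 kcal/mol at B3LYP-D3(BJ)/def2-SVP, a shift of -5.2 kcal/mol. Over 277 counted steps of this class, the shift has a median of -6.0 kcal/mol, eight of ten from -7.2 kcal/mol to -4.8 kcal/mol; among those counted, this step lies inside that span. As to a further step of the class, the class's rule gives that step's reaction energy at B3LYP-D3(BJ)/def2-SVP as the one at B3LYP/def2-SVP less 6.0 kcal/mol, usually to within 1.2 kcal/mol, that span's farthest reach from its median; the margin tells how well the one level can stand in for the other in this class, not how accurate either is. Worked on this step, -49.2 kcal/mol less 6.0 kcal/mol makes -55.2 kcal/mol, where B3LYP-D3(BJ)/def2-SVP gives -54.4 kcal/mol; the difference, 0.8 kcal/mol, is inside the margin.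

How often such an estimate holds was counted on some computed cases of the class; for further cases it may hold less often.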